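Notes to self on this hydrogen shift with ring closure. Reactant `[H]/[N:4]=[C:3](N)/[C:7](C)=[CH:6]\O[CH3:1]`, product `C[C:7](=[C:3](N)[NH2:4])[CH:6]1O[CH2:1]1`.

What sits where, read off the drawing. C1 is the methyl carbon of a methoxy group, and its oxygen is bonded to C6. C6 is doubly bonded to C7, which carries a methyl group and C3. C3 bears an amino group and is doubly bonded to N4, an imine nitrogen with one hydrogen of its own. H1 is one of the hydrogens on C1.

What must happen: C1-H1 breaks and N4-H1 forms, so the hydrogen travels from the methyl carbon to the imine nitrogen. C6-C1 forms, which closes a three-membered ring of C1, C6 and the ether oxygen. Along the chain, C3-N4 drops to a single bond, C3-C7 rises to a double bond, and C6-C7 drops to a single bond. The product has two amino groups on C3. At the transition state the reacting atoms form a ring of six atoms.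

Now a forecast made from the structures alone. The forecaster reasoned that the bond from the methyl carbon to hydrogen has nothing next to it to make it acidic beyond the one ether oxygen. It mistakenly thought that the imine nitrogen would be only weakly basic (as part of an amidine it is strongly basic), and inferred that the transfer should have a small driving force. The forecaster argued that closing a small ring and giving up the oxygen's push into the double bond should add to the cost, so it expected a very high barrier. On sequence, the forecaster judged the hydrogen motion to be the softer coordinate, and it expected the carbon-carbon closure to come afterwards because the heavy atoms would have to pivot into the ring. It expected a late transition state close to a high-energy product, and it expected a path in two stages over the single saddle.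

Conventions before any numbers: barriers are counted from the minimum at the reactant end of the path; unless something else is named they are given in electronic energy, in the gas phase, at B3LYP-D3(BJ)/def2-SVP. Also, by bond order is meant the Wiberg bond order in the IAO basis.

Walking the path from the reactant end, the thing to watch is where H1 stands between C1 and N4, with the C6-C1 distance beside it. 25% into the stretch of the path in which the bonds change, the electronic energy at B3LYP-D3(BJ)/def2-SVP in the gas phase stands at 43.5 kcal/mol above the minimum at the reactant end of the path; C6-C1 is 2.11 Å long (bond order 0.09), N4-H1 is 1.36 Å long (0.34), C1-H1 is 1.38 Å long (0.59).

Where is the top? The transition state comes at 48% of the stretch of the path in which the bonds change. The climb to it comes out as a 54.5 kcal/mol barrier in electronic energy above the minimum at the reactant end of the path at B3LYP-D3(BJ)/def2-SVP in the gas phase. A single point on the same geometry yields a 58.1 kcal/mol barrier in electronic energy above the minimum at the reactant end of the path at ωB97M-V/def2-TZVP//B3LYP-D3(BJ)/def2-SVP in the gas phase. On the height: the blind forecast of 62.0 kcal/mol for the barrier in electronic energy above the minimum at the reactant end of the path at B3LYP-D3(BJ)/def2-SVP in the gas phase came out 7.5 kcal/mol too high.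

Which bond is where at the saddle? At the transition state, N4-H1 is further along than C6-C1, and at the transition state, C1-H1 is further along than C6-C1. As for the character of the saddle, the blind forecast that the transition state would be late holds: judged by how far the bond changes have come, the transition state is late.

For the timing along the whole stretch, N4-H1 reaches half of its change at 29% of the stretch of the path in which the bonds change, while C6-C1 reaches half of its change at 57% of that stretch. The blind forecast that N4-H1 would change before C6-C1 along the path holds: along the path N4-H1 changes before C6-C1. The breaking bond has its own statement: along the path C1-H1 changes before C6-C1.

Concerning the shape of the profile, the blind forecast that the path would run in two stages does not hold: the path runs in one stage.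

Near the product end, look at the C6-C1 distance and at what remains between C1 and H1. 96% into the stretch of the path in which the bonds change, the electronic energy at B3LYP-D3(BJ)/def2-SVP in the gas phase stands at 37.1 kcal/mol above the minimum at the reactant end of the path; C6-C1 is 1.71 Å long (bond order 0.84), N4-H1 is 1.01 Å long (0.85), C1-H1 is 1.95 Å long (0.04).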